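Let us start with the groups on the drawing: `CO/[CH:4]=[CH:9]/[CH:2]=[CH2:7].O=C[C:5]#[C:1]c1ccccc1>>CO[C@H:4]1[CH:9]=[CH:2][CH2:7][C:1](c2ccccc2)=[C:5]1C=O`. A methoxy group sits on C4, at one end of the chain C4, C9, C2, C7, and the other end, C7, is a bare methylene end. On the other molecule, C5 carries the aldehyde group and C1 carries the phenyl group, and these two carbons share the triple bond. In the product C7-C1 and C4-C5 are new bonds, so a six-membered ring has closed. C2-C9 rises to a double bond, C7-C2 and C9-C4 each drop to a single bond, and C1-C5 stands as a double bond in the ring.

The step drawn here, read from left to right, is a Diels-Alder reaction with an alkyne as the dienophile.

Turning an acyl group about its bond to the alkyne carbon can give more than one saddle point, and only one of them is given here, so its barrier is not shown to be the lowest; a check of eight reactions of amide, aldehyde, trifluoromethyl ketone and diester alkynes (b3lyp-d3bj with def2-svp, up to five starts each) found two to four, the two lowest about the same in height on six, close on two.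

What should we look for from these structures alone? The forecaster reasoned that the methoxy group would raise the diene's filled orbital and that the aldehyde would lower the alkyne's empty one. That pair should react more easily than the parent diene with an unactivated alkyne. The forecaster thought that bending the alkyne carbons would take some of this gain back. It assumed that the diene would also have to pay for reaching its s-cis conformation. For the end of the step, the forecaster expected a strongly exothermic change since it judged the alkyne pi bond to be weak. It reasoned that new conjugation of the ring double bond with the aldehyde and phenyl groups would offset the conjugation lost by the methoxy group.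

Now we need an energy, and with it our terms: unless the sentence names something else, read every energy as electronic energy at ωB97M-V/def2-TZVP on geometries from B3LYP-D3(BJ)/def2-SVP in the gas phase and every barrier as measured from the separated molecules.

For the saddle point, the calculation gives an 18.5 kcal/mol barrier at ωB97M-V/def2-TZVP//B3LYP-D3(BJ)/def2-SVP in the gas phase, in electronic energy, above the separated molecules. The blind forecast of 18.0 kcal/mol for the barrier in electronic energy above the separated molecules at ωB97M-V/def2-TZVP//B3LYP-D3(BJ)/def2-SVP in the gas phase proved 0.5 kcal/mol too low, which counts as a hit.

From where do we count, though? The two molecules also form a complex at the reactant end of the path, and that minimum is a starting point of its own. Counted from this complex, we write down a 19.5 kcal/mol barrier at ωB97M-V/def2-TZVP//B3LYP-D3(BJ)/def2-SVP in the gas phase, in electronic energy, above the complex of the two partners. We can put the same question at the level of the geometries themselves.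

Counted from the complex of the two partners the barrier in electronic energy at B3LYP-D3(BJ)/def2-SVP in the gas phase is 3.0 kcal/mol higher than counted from the separated molecules. Keep basis-set superposition in mind: with a double-zeta basis, partners that sit close use each other's basis functions, so the complex and the saddle point both come out a few kcal/mol too low relative to the separated molecules.

Now we keep the structures and change the method. On the geometries optimised at B3LYP-D3(BJ)/def2-SVP, the saddle point's and those of the minima on both sides, the barrier in electronic energy above the separated molecules in the gas phase comes to 11.7 kcal/mol at B3LYP-D3(BJ)/def2-SVP, 21.2 kcal/mol at B3LYP/6-31G(d), 14.9 kcal/mol at B3LYP-D3(BJ)/def2-TZVP, 16.2 kcal/mol at ωB97X-D/def2-SVP and 18.5 kcal/mol at ωB97M-V/def2-TZVP. Let us write these entries as shifts on the board. Going from B3LYP-D3(BJ)/def2-SVP to B3LYP-D3(BJ)/def2-TZVP//B3LYP-D3(BJ)/def2-SVP, in electronic energy in the gas phase, raises the barrier, counted from the separated molecules, by 3.2 kcal/mol. On the next line, going from B3LYP-D3(BJ)/def2-SVP to ωB97X-D/def2-SVP//B3LYP-D3(BJ)/def2-SVP, in electronic energy in the gas phase, raises the barrier, counted from the separated molecules, by 4.5 kcal/mol. On the third line, going from B3LYP-D3(BJ)/def2-SVP to B3LYP/6-31G(d)//B3LYP-D3(BJ)/def2-SVP, in electronic energy in the gas phase, raises the barrier, counted from the separated molecules, by 9.5 kcal/mol.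

Last we put a continuum around the molecules. Going from the gas phase to a conductor-like polarizable continuum model of acetonitrile at B3LYP-D3(BJ)/def2-SVP, in electronic energy, moves the barrier, counted from the separated molecules, by 1.0 kcal/mol: the two values count as about the same. With the other model of that medium, going from the gas phase to the SMD (solvation model based on density) continuum model of acetonitrile at B3LYP-D3(BJ)/def2-SVP, in electronic energy, moves the barrier, counted from the separated molecules, by 1.0 kcal/mol: the two values count as about the same. Now we change the medium. Going from the gas phase to a conductor-like polarizable continuum model of toluene at B3LYP-D3(BJ)/def2-SVP, in electronic energy, moves the barrier, counted from the separated molecules, by 0.6 kcal/mol: the two values count as about the same. With its second model, going from the gas phase to the SMD (solvation model based on density) continuum model of toluene at B3LYP-D3(BJ)/def2-SVP, in electronic energy, raises the barrier, counted from the separated molecules, by 1.1 kcal/mol.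

Where does the step lead? The path ends on a reaction energy of -58.0 kcal/mol at ωB97M-V/def2-TZVP//B3LYP-D3(BJ)/def2-SVP in the gas phase, in electronic energy, between the minima at the two ends of the path. The geometries' own method gives a reaction energy of -54.8 kcal/mol at B3LYP-D3(BJ)/def2-SVP in the gas phase, in electronic energy, between the minima at the two ends of the path. The two sides come to a reaction energy of -58.9 kcal/mol at ωB97M-V/def2-TZVP//B3LYP-D3(BJ)/def2-SVP in the gas phase, in electronic energy, between the separate, relaxed molecules of the two sides. The blind forecast of -52.0 kcal/mol for the reaction energy in electronic energy between the separate, relaxed molecules of the two sides at ωB97M-V/def2-TZVP//B3LYP-D3(BJ)/def2-SVP in the gas phase proved 6.9 kcal/mol too high.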